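On seeing the structures, the forecaster thought of a four-centre exchange. The drawn reaction is `C/[CH:1]=[CH:6]\N.C#[C:8][NH2:4]>>C#[C:8][CH:1](C)[CH:6](N)[NH2:4]`. The double bond of `C/[CH:1]=[CH:6]\N` adds across the bond that ties the amino nitrogen to the alkyne carbon of `C#[C:8][NH2:4]`. C1-C8 forms, C6-N4 forms, and N4-C8 breaks. The triple bond is drawn unchanged on both sides of the arrow, and C6 ends with two amino groups in `C#[C:8][CH:1](C)[CH:6](N)[NH2:4]`. The four reacting atoms close a ring of four at the transition state. For the names used below, partner A is `C#[C:8][NH2:4]`, which bears N4 and C8, and partner B is `C/[CH:1]=[CH:6]\N`, which bears C1 and C6.

The forecaster reasoned that a four-membered exchange of this kind would lack favourable orbital overlap. It reasoned that two new sigma bonds would have to form while an old one breaks within a tight ring, and it expected this to cost much energy. The forecaster judged that the substituents would give limited help. The carbon of the enamine beta to its amino group should be the nucleophilic one, so the carbon-carbon bond was expected to be polarised in the right sense and to run ahead of the carbon-nitrogen bond. The forecaster thought that the amino group on the alkyne would make its carbon a poorer electrophile. It reasoned that nitrogen would be a poor leaving group, so that the cleavage should be the costly part. On the barrier, the forecaster concluded that it should lie above that of ordinary cycloadditions. For the geometry, the forecaster expected the new carbon-carbon contact to be the shorter of the two forming bonds, with both still stretched beyond bonding distance. The forecaster pictured a single step in which all three bond changes would be roughly midway, and it guessed a central transition state.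

The geometry comes next. The calculation gives a saddle point with C1-C8 at 1.55 Å and C6-N4 at 2.04 Å and N4-C8 at 1.49 Å at the transition state, and it carries a single imaginary frequency of 299i cm-1. For reference, the calculation gives a C1-C8 distance of 1.47 Å at the product end of the path and a C6-N4 distance of 1.46 Å. The motion across the saddle point can be assigned to one bond: C6-N4 makes up 97% of the stretching of the three forming and breaking bonds in the imaginary mode.

How far has each bond come? In what follows, by bond order is meant the Wiberg bond order in the IAO basis, by charge the IAO charge, at B3LYP-D3(BJ)/def2-SVP. The calculation finds that C1-C8 has made 85% of its change in bond order at the transition state, while C6-N4 has made 41% of its change in bond order. For the bond to the alkyne carbon, N4-C8 has made 26% of its change in bond order. Against the forecaster's guess that each bond change would be roughly midway, C1-C8 is further along and N4-C8 less far along. Over the set, on average the three forming and breaking bonds stand at 51% of their change in bond order. As for the course of the reaction, the path runs in two stages through a single transition state, with no minimum between them, and along the path C1-C8 changes before C6-N4. Charge moves between the two molecules as well: partner A has taken up 0.40 e of charge at the transition state.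

The energies remain. For these, the level is ωB97M-V/def2-TZVP//B3LYP-D3(BJ)/def2-SVP in the gas phase and the energies are given in electronic energy, unless something else is named; a barrier is counted from the complex of the two partners. The calculation gives a barrier of 44.6 kcal/mol in electronic energy above the complex of the two partners at ωB97M-V/def2-TZVP//B3LYP-D3(BJ)/def2-SVP in the gas phase. The change over the whole step is a reaction energy of -17.9 kcal/mol in electronic energy between the minima at the two ends of the path at ωB97M-V/def2-TZVP//B3LYP-D3(BJ)/def2-SVP in the gas phase. The cost of deforming the two molecules is divided unevenly: the electronic distortion energy of partner B at B3LYP-D3(BJ)/def2-SVP in the gas phase, 29.4 kcal/mol, is smaller than that of partner A, 54.9 kcal/mol.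

The verdicts can now be taken item by item. On the height of the climb, the blind forecast of 45.0 kcal/mol for the barrier in electronic energy above the complex of the two partners at ωB97M-V/def2-TZVP//B3LYP-D3(BJ)/def2-SVP in the gas phase came out 0.4 kcal/mol too high, which counts as a hit. On the carbon-carbon contact, the blind forecast of 2.05 Å for C1-C8 at the transition state came out 0.50 Å too long. On the carbon-nitrogen contact, the forecast of 2.15 Å for C6-N4 came out 0.11 Å too long, which counts as a hit. On the place of the saddle point along the path, the blind forecast that the transition state would be central holds: the transition state is central.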